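Question: for the step `O=[S:6]1(=O)[CH2:3][CH:7]=[CH:1][CH:10]=[C:9](C(F)(F)F)[CH2:5]1>>O=[S:6]=O.FC(F)(F)[C:9](/[CH:10]=[CH:1]\[CH:7]=[CH2:3])=[CH2:5]`, how far along its path does the saddle point lie, and where does that place the step among others of its class?

No new bond joins atoms that stand apart in the reactant. The two bonds to be broken are C3-S6 and C5-S6, which hold S6 in the ring. As drawn, from left to right, this step is a cheletropic loss of sulfur dioxide from a 2,7-dihydrothiepine 1,1-dioxide to a hexa-1,3,5-triene whose middle double bond is cis along the chain.

The reactant `O=[S:6]1(=O)[CH2:3][CH:7]=[CH:1][CH:10]=[C:9](C(F)(F)F)[CH2:5]1` is a seven-membered ring of one sulfur atom and six carbon atoms. Going round the ring, S6 is bonded to C3, C3 to C7, C7 to C1, C1 to C10, C10 to C9, C9 to C5, and C5 back to S6. Two oxygen atoms are doubly bonded to S6, and they remain on it, which makes the departing fragment sulfur dioxide, `O=S=O`. The ring holds two carbon-carbon double bonds, C7-C1 and C10-C9, joined through the single bond C1-C10.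

The other product is the open chain `FC(F)(F)[C:9](/[CH:10]=[CH:1]\[CH:7]=[CH2:3])=[CH2:5]`, which has three double bonds in a row and has C3 and C5 as its two ends. The drawn bonds of the carbon skeleton are redistributed accordingly. C3-C7 rises to a double bond, C1-C10 rises to a double bond, and C9-C5 rises to a double bond. C7-C1 drops to a single bond, and C10-C9 drops to a single bond.

Now the groups at the reacting atoms. C3 and C5 are both methylene carbons, each bearing two hydrogens in the reactant and each a methylene end in the product. Their neighbours differ. C7, next to C3, bears one hydrogen. C9, next to C5, bears the trifluoromethyl group, and that group remains on C9 in the product, on the carbon of the new C9-C5 double bond that is joined to the rest of the chain. C1 and C10 each bear one hydrogen. The ring is therefore unsymmetrical as drawn, with the trifluoromethyl group on the side of C5 and hydrogen alone on the side of C3.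

Counted from the minimum at the reactant end of the path, the energies are electronic, at B3LYP-D3(BJ)/def2-SVP in the gas phase; how far a bond has come is measured by the share made of its change in Wiberg bond order from end to end of the path. 20.7 kcal/mol up to the saddle point, +10.8 kcal/mol from end to end of the path. The saddle point in numbers: C3-S6 2.26 Å (bond order 0.33) and C5-S6 2.45 Å (bond order 0.23). At the saddle point the two breaking bonds have come 63% of their way on the mean; its class, 106 steps computed alike, has a median of 64%, with eight of ten from 59% to 67%: this step lies inside that span. Up to a reaction energy of +12.3 kcal/mol, their median, these steps make up the less uphill half, with saddle points at a median of 63%; the other half at 65%: 2 points apart, the less uphill half the less far along, but step by step the tie is weak (a correlation of +0.47 between reaction energy and progress; under +0.50): in this class the two halves do not part clearly; this step is of the less uphill half. Its class beside two others computed alike, in the order of their median reaction energies; each gives that median and the median of how far the bonds have come at the saddle points: an addition of a singlet carbene to an alkyne (a cyclopropene forms), 207 steps: -55.8 kcal/mol, 27%; a [2,3]-sigmatropic rearrangement of an allylic sulfoxide or selenoxide (the Mislow-Evans type), 97 steps: -10.3 kcal/mol, 45%; this step's class, 106 steps: +12.3 kcal/mol, 64%. On a next step of this step's class allow for 5 points to either side of the class's median: eight of ten or more of its steps lie within that. The def2-SVP basis is too small for the bonds of oxidised sulfur. B3LYP-D3(BJ)/def2-SVP puts this step's barrier too low: on the same geometries ωB97M-V/def2-TZVP gives 37.4 kcal/mol. For steps of this kind ωB97M-V/def2-TZVP puts the reaction energy about 10 kcal/mol higher than B3LYP-D3(BJ)/def2-SVP does, which would make it about +21 kcal/mol for this step. At ωB97M-V/def2-TZVP the median reaction energy for this step's class would be about +22 kcal/mol in place of +12.3 kcal/mol. At ωB97M-V/def2-TZVP the median reaction energy for the [2,3]-sigmatropic rearrangement of an allylic sulfoxide or selenoxide would be about -1 kcal/mol in place of -10.3 kcal/mol. By experiment, the equilibrium between an allylic sulfoxide and its sulfenate usually lies on the side of the sulfoxide.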